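The bonds to be made and broken can be read from the drawn reaction, `[C@@H]1(O[C@@](C#C)([C@H]([C@@H]1[OH:2])O)CO)N1C(=O)N[C@H](C(=C1)C)O.Cn1c[n+:7](cc1)[C:1](=O)C.C(C)([C:9]([O-:8])=O)C>>[C@@H]1(C(=CN(C(N1)=O)[C@@H]1[C@@H]([O:2][C:1](C)=O)[C@@H]([C@](CO)(C#C)O1)O)C)O.[OH:8][C:9](=O)C(C)C.n1(cc[n:7]c1)C`: O2-C1 and H2-O8 form, while C1-N7 and O2-H2 break. In kind, the step is an acyl transfer from an acyl imidazolium ion to an alcohol, with a carboxylate taking the proton. C1 is the carbonyl carbon of the acetyl group, and in the acetyl methylimidazolium it is bonded to N7, the ring nitrogen that carries the formal positive charge. O2 is a hydroxyl oxygen of the substrate, attached to a carbon of the five-membered ring that contains one oxygen atom. One neighbour of that carbon bears the six-membered ring through a nitrogen atom, and the other neighbour bears a hydroxyl group. O8 is the carboxylate oxygen of the isobutyrate with the formal negative charge. H2 is bonded to O2 in the substrate and to O8 in the carboxylic acid among the products.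

How long are the forming and breaking bonds at the saddle point, and which of them has come furthest? The reactant side has C1-N7 of length 1.45 Å at the start of the path and O2-H2 measuring 1.01 Å at the reactant end. The product side has O2-C1 of length 1.37 Å at the product end of the path and H2-O8 measuring 0.98 Å at the path's product end. The saddle point shows O2-C1 of length 1.98 Å and H2-O8 at 1.12 Å and C1-N7 at 1.51 Å and O2-H2 at 1.31 Å. For the next figures, the Wiberg bond orders come from GFN2-xTB. Of the bonds that form, the saddle point has a bond order of 0.32 for O2-C1 at the transition state and a bond order of 0.55 for H2-O8. Of the bonds that break, it has a bond order of 0.84 for C1-N7 and a bond order of 0.28 for O2-H2. At the carboxylate group of the isobutyrate, the computed value is a bond order of 1.28 for C9-O8.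

How large is the barrier, and where does the step finish? Energies and structures stem from OrbMol v2, a neural network potential. The potential was built to copy ωB97M-V with def2-TZVPD. A small network taught on like steps at the potential's target DFT level adjusted the electronic energies and left the geometries unchanged. For the energies, gas-phase electronic energy is meant, counted from the path's first minimum; in that minimum the molecules form a single complex. The computation shows a barrier of 13.6 kcal/mol. The balance of the step is a -8.8 kcal/mol reaction energy between the path's two minima, where the products lie together as one complex. The barrier is counted from one arrangement and conformer of the partners, and a lower one is not ruled out. Zero-point energy is not part of the electronic energies, while a hydrogen moves in this step. The drawing leaves out a hydrogen bond from a hydroxyl hydrogen that stays on its atom to an oxygen (one bond from C9), present at all three points. At the end of this path the imidazole has left the carbon; a shallow tetrahedral adduct on the way is not ruled out at the reference level.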